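Which atoms make up the ring in which the bonds change? The reaction as drawn is `CC[C:7](=[CH2:8])[CH:6]=[O:3].C1C[CH:5]=[CH:1]1>>CC[C:7]1=[CH:6][O:3][C@H:5]2CC[C@H:1]2[CH2:8]1`. As drawn, from left to right, this step is a hetero-Diels-Alder reaction of a heterodiene with an alkene. At the saddle point the reacting atoms form a ring of six: O3, C6, C7, C8, C1 and C5. The arrangement there is exo, with the rest of the ring that holds C1 and C5 pointing away from C7 and C6.

What are the two molecules? The heterodiene `[CH2:8]=[C:7]([CH:6]=[O:3])CC` is an aldehyde: O3 is double-bonded to C6, C6 bears one hydrogen and is joined to C7, and C7 carries an ethyl group and a terminal methylene, C8. The alkene `[CH:5]1=[CH:1]CC1` is cyclobutene: C1 and C5 are the two doubly bonded carbons of a four-membered ring, each bearing one hydrogen, and the other two ring atoms are methylene groups.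

Which bonds change? Two bonds form: C8-C1 and O3-C5. C1-C5 drops to a single bond, as do C8-C7 and C6-O3, and C7-C6 rises to a double bond.

What is new in the product `CC[C:7]1=[CH:6][O:3][C@H:5]2CC[C@H:1]2[CH2:8]1`? It holds a new ring containing O3, fused to the four-membered ring along C1-C5. C5 now bears O3, and C1 now bears C8.

B3LYP-D3(BJ)/def2-SVP for energies, geometries and harmonic frequencies alike, ideal gases at 298.15 K and 1 atm each; in this class two molecules meet at the saddle point, and barriers count from the separated molecules. Zero-point energy, thermal enthalpy and entropy all change on the way up; the first two changes, and minus the temperature times the third, make the electronic barrier a free energy of activation. In free energy the barrier of this step reads 31.0 kcal/mol, in electronic energy 17.0 kcal/mol: they differ by the correction, +14.0 kcal/mol. At the saddle point the two partners travel and tumble as one body; the free motion that is lost shows in the entropy term, +13.2 kcal/mol by itself. 153 of this class's steps give a median correction of +14.6 kcal/mol; their middle four fifths span +13.8 kcal/mol to +15.5 kcal/mol; the step told here lies inside that range. For a further step of the class: its electronic barrier plus 14.6 kcal/mol, margin 0.9 kcal/mol: enough in at least four of five counted steps. 17.0 kcal/mol plus 14.6 kcal/mol makes 31.6 kcal/mol; computed: 31.0 kcal/mol; the gap, 0.6 kcal/mol, lies inside the margin.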